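Which bonds have to be made and broken in `[CH:3](=[N:6]\c1ccc(F)cc1)/CC[C@H](c1c(cc2c(c1)occ2C)C)C.[C@@H]1([N:11](CCC1)[C:9]1CCOC[CH:7]=1)[C:1]([OH:2])=O>>C1OCC/[C:9]([C@H:7]1[C@H:3](CC[C@H](c1c(cc2c(coc2c1)C)C)C)[NH:6]c1ccc(cc1)F)=[N+:11]1\CCC[C@H]1[C:1](=O)[O-:2]`? C3-C7 has to form, N6-H2 has to form, and H2-O2 has to break. The drawing shows an addition of a proline enamine to an imine. What sits on these atoms? C3 is the imine carbon: it carries one hydrogen and a carbon chain, and N6 carries the fluorophenyl ring. C7 is the enamine carbon with one hydrogen, and its neighbour C9 bears N11, the ring nitrogen of the proline. H2 sits on O2 of the acid group, whose carbon is C1. The enamine's ring has six atoms, one of them oxygen. As drawn in the product, C3-N6 turns into a single bond, C9-C7 falls to a single bond and N11-C9 becomes a double bond; N11 bears a positive formal charge and O2 a negative one.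

Three things have to be known. How close are C3 and C7 at the saddle? Where is H2 there, between O2 and N6? And how much bonding do those distances stand for?

For H2, the computation finds H2-O2 of length 1.01 Å at the path's reactant end and H2-O2 at 1.78 Å in the transition structure. On the nitrogen side, the computed structures show N6-H2 measuring 1.03 Å at the saddle and N6-H2 at 1.01 Å in the path's last minimum. The carbon-carbon contact comes out with a C3-C7 length of 2.22 Å at the transition state and C3-C7 at 1.57 Å at the product end of the path.

What do those distances amount to as bonds? Here GFN2-xTB yielded the bond orders, of Wiberg's kind. The saddle point carries a bond order of 0.36 for C3-C7 at the saddle, a bond order of 0.84 for N6-H2 and a bond order of 0.05 for H2-O2. What of the neighbouring bonds? On the enamine side the optimised structure shows a bond order of 1.36 for C9-C7 and a bond order of 1.38 for N11-C9. On the imine and acid side there stand a bond order of 1.40 for C3-N6 and a bond order of 1.47 for O2-C1.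

That leaves the energy, and the zero is the complex of the two partners, in gas-phase electronic energy, if nothing else is said. Both energies and geometries were obtained with OrbMol v2, a neural network potential. How high is the climb? The computation shows a 22.8 kcal/mol barrier. And what separates the two sides of the step? The step carries a reaction energy of 5.3 kcal/mol from one end of the path to the other. The barrier is that of one starting conformer. The potential imitates ωB97M-V in def2-TZVPD. The energy of the saddle point was lowered by three tenths of a kcal/mol, a shift fitted to DFT on steps of this kind.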